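`[N-:6]=[N+:2]=[O:1].CC(C)(C)[CH:8]=[CH2:4]>>CC(C)(C)[C@H:8]1[N:6]=[N:2][O:1][CH2:4]1`

`[N-:6]=[N+:2]=[O:1].CNC(=O)[CH:8]=[CH2:4]>>CNC(=O)[C@@H:8]1[N:6]=[N:2][O:1][CH2:4]1`

The two reactions shown share their class: either one, taken from left to right as drawn, is a 1,3-dipolar cycloaddition of nitrous oxide to an alkene.

In both the tert-butyl member and the methylcarbamoyl member, the left-hand side holds nitrous oxide, the chain N6, N2, O1, beside an alkene whose double bond joins C8 to the methylene end C4. The right-hand side of each is a single molecule, a five-membered ring of C8, N6, N2, O1 and C4. That ring has two bonds that the left-hand side lacks: O1-C4 and N6-C8 are new. No pair of bonded atoms comes apart: C4-C8 drops to a single bond, O1-N2 drops to a single bond, and the formal charges on N6 and N2 are gone. The one changed group is the substituent on C8: a tert-butyl group in the tert-butyl member, and a methylcarbamoyl group, bound through its carbonyl carbon, in the methylcarbamoyl member. On the left it sits directly on the alkene carbon C8; on the right it sits on that same atom, now a ring carbon bonded to N6 and C4.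

Right-hand side less left-hand side, taken between the separate, relaxed molecules of the two sides: that is either member's reaction energy; structures are not part of the comparison: reactants and products are those optimised at B3LYP-D3(BJ)/def2-SVP for both levels; only the level changes; the reaction energies stay electronic and in the gas phase; which member has the lower, that is the more negative, reaction energy is said only for differences above 1.0 kcal/mol.

At M06-2X/def2-TZVP, -11.6 kcal/mol is computed as the reaction energy of the tert-butyl member, -10.3 kcal/mol as that of the methylcarbamoyl member, so that the tert-butyl member lies 1.3 kcal/mol lower.

At ωB97M-V/def2-TZVP the tert-butyl member shows a reaction energy of -13.3 kcal/mol, the methylcarbamoyl member one of -12.0 kcal/mol; the difference comes to 1.3 kcal/mol, and the lower value belongs to the tert-butyl member.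

Run the methylcarbamoyl member's reaction forwards and the tert-butyl member's backwards, on paper: the energy of that exchange is the methylcarbamoyl member's reaction energy less the tert-butyl member's.

Putting ωB97M-V/def2-TZVP in place of M06-2X/def2-TZVP shifts the tert-butyl member's reaction energy by -1.7 kcal/mol and the methylcarbamoyl member's by -1.7 kcal/mol; the difference is +1.3 kcal/mol both times: unchanged to the tenth.

The count for this class covers 245 pairs built from 216 reactions: the median shift of a reaction energy is 2.2 kcal/mol in size, the median change of a difference 0.2 kcal/mol; eight in ten differences change by 0.5 kcal/mol or less; 173 pairs can be ranked at M06-2X/def2-TZVP, and at ωB97M-V/def2-TZVP the ranking is unchanged in 167, reversed in none and lost, as too close, in 6; the pairs counted for the class include this pair.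

For a pair of the class that was not counted, the difference at M06-2X/def2-TZVP serves as the estimate at ωB97M-V/def2-TZVP, to within 0.5 kcal/mol eight times out of ten; of the 173 ranked pairs the ranking survives in 167; one reaction energy alone shifts by 2.2 kcal/mol in the median, at least double the 0.2 kcal/mol of a difference; the accuracy of either level is not what these counts test.

In this pair the difference is the same to the tenth at both settings, within the rule's 0.5 kcal/mol; the tert-butyl member stays the lower member, at M06-2X/def2-TZVP and at ωB97M-V/def2-TZVP.

How often such an estimate holds was counted on some computed cases of the class; for further cases it may hold less often.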